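In `Br[C:1](=[CH2:9])[CH:5]=[O:2]` a bromine sits on C1, between the methylene end C9 and the aldehyde carbon C5, which carries O2. In `CC(C)O[CH:4]=[C:8](C)C` an isopropoxy group sits on C4 and two methyl groups sit on C8. The step as drawn is `Br[C:1](=[CH2:9])[CH:5]=[O:2].CC(C)O[CH:4]=[C:8](C)C>>CC(C)O[C@@H:4]1[O:2][CH:5]=[C:1](Br)[CH2:9][C:8]1(C)C`.

As drawn, from left to right, this step is a hetero-Diels-Alder reaction of a heterodiene with an alkene.

What must change in the drawing? Two new bonds form, C9-C8 and O2-C4. The drawn product holds a six-membered ring of O2, C5, C1, C9, C8 and C4. C9-C1 drops to a single bond. C5-O2 drops to a single bond. C8-C4 drops to a single bond. C1-C5 rises to a double bond.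

Where were the structures located? The saddle point and the minima on both sides were optimised at B3LYP-D3(BJ)/def2-SVP. At the saddle point the reacting atoms form a ring of six atoms, and the shape is exo. Every other level here is a single point on those geometries.

How high is the barrier at each level? What follows is electronic energy at B3LYP-D3(BJ)/def2-SVP in the gas phase, with each barrier counted from the separated molecules, wherever nothing else is named. The calculation arrives at a barrier that comes to 6.4 kcal/mol above the separated molecules, in electronic energy at B3LYP-D3(BJ)/def2-SVP in the gas phase. Keeping the functional and changing the basis set brings a barrier that comes to 11.2 kcal/mol above the separated molecules, in electronic energy at B3LYP-D3(BJ)/def2-TZVP//B3LYP-D3(BJ)/def2-SVP in the gas phase. Keeping the first basis set and changing the functional brings a barrier that comes to 5.0 kcal/mol above the separated molecules, in electronic energy at PBE0-D3(BJ)/def2-SVP//B3LYP-D3(BJ)/def2-SVP in the gas phase.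

What about the whole step, from the separate reactants to the product? The starting level places it at a -36.7 kcal/mol reaction energy between the separate, relaxed molecules of the two sides, in electronic energy at B3LYP-D3(BJ)/def2-SVP in the gas phase. The change of basis set brings a -28.8 kcal/mol reaction energy between the separate, relaxed molecules of the two sides, in electronic energy at B3LYP-D3(BJ)/def2-TZVP//B3LYP-D3(BJ)/def2-SVP in the gas phase. The change of functional brings a -45.4 kcal/mol reaction energy between the separate, relaxed molecules of the two sides, in electronic energy at PBE0-D3(BJ)/def2-SVP//B3LYP-D3(BJ)/def2-SVP in the gas phase.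

How far does each of the two single-point barriers stand from the barrier at the geometry's own level? For the change of basis set, set against B3LYP-D3(BJ)/def2-SVP, B3LYP-D3(BJ)/def2-TZVP//B3LYP-D3(BJ)/def2-SVP raises the barrier, counted from the separated molecules, by 4.8 kcal/mol; both barriers are in electronic energy in the gas phase. For the change of functional, set against B3LYP-D3(BJ)/def2-SVP, PBE0-D3(BJ)/def2-SVP//B3LYP-D3(BJ)/def2-SVP lowers the barrier, counted from the separated molecules, by 1.4 kcal/mol; both barriers are in electronic energy in the gas phase. Outside that comparison, ωB97M-V/def2-TZVP, which benchmarks usually find more accurate, gives this step a barrier of 13.8 kcal/mol and a reaction energy of -38.0 kcal/mol on the same geometries.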